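Start with the drawing: `C=CC[N:4]=[N+:2]=[N-:5].COC(=O)[C:3]#[C:8]C(F)(F)F>>C=CC[n:4]1[n:2][n:5][c:8](C(F)(F)F)[c:3]1C(=O)OC`. N4 of the azide carries the allyl group, N5 is the terminal nitrogen, and N2 stands between them. On the alkyne, C3 bears the ester group and C8 bears the trifluoromethyl group. N4-C3 forms on the ester side, and N5-C8 forms on the trifluoromethyl side. The product is drawn with a five-membered ring that holds three nitrogens and two carbons. As drawn, from left to right, this step is a 1,3-dipolar cycloaddition of an azide to an alkyne.

A sceptic asks what "the barrier" of this step refers to. One saddle point lies between these structures, yet which kind of energy is being quoted, and from which zero is it counted? Those two things have to be known before any number means anything. Take a convention for the start: unless the sentence names something else, read every energy as electronic energy at ωB97M-V/def2-TZVP on geometries from B3LYP-D3(BJ)/def2-SVP in the gas phase and every barrier as measured from the separated molecules. The saddle point carries a barrier of 12.7 kcal/mol at ωB97M-V/def2-TZVP//B3LYP-D3(BJ)/def2-SVP in the gas phase, in electronic energy, above the separated molecules.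

What do the vibrations do to that number? Zero-point energy comes in to begin with, and the step then shows a barrier of 13.4 kcal/mol at ωB97M-V/def2-TZVP//B3LYP-D3(BJ)/def2-SVP in the gas phase, in electronic energy with zero-point energy, above the separated molecules. What of the thermal terms? The enthalpy count brings a barrier of 13.0 kcal/mol at ωB97M-V/def2-TZVP//B3LYP-D3(BJ)/def2-SVP in the gas phase, in enthalpy, above the separated molecules. Free energy is the next thing to check, and the calculation reports a barrier of 28.6 kcal/mol at ωB97M-V/def2-TZVP//B3LYP-D3(BJ)/def2-SVP in the gas phase, in free energy (harmonic, 1 atm), above the separated molecules. The harmonic treatment of soft vibrations is itself a choice that has to be inspected. An alternative takes each vibration's entropy between that of a harmonic oscillator and that of a free rotor, closer to the rotor the softer the vibration, while the remaining vibrational terms stay harmonic. That treatment yields a barrier of 28.3 kcal/mol at ωB97M-V/def2-TZVP//B3LYP-D3(BJ)/def2-SVP in the gas phase, in free energy (low modes after Grimme, 1 atm), above the separated molecules. Which standard state is meant also has to be asked. With the standard state changed, the harmonic treatment gives a barrier of 26.7 kcal/mol at ωB97M-V/def2-TZVP//B3LYP-D3(BJ)/def2-SVP in the gas phase, in free energy (harmonic, 1 M), above the separated molecules. The low-mode treatment gives a barrier of 26.4 kcal/mol at ωB97M-V/def2-TZVP//B3LYP-D3(BJ)/def2-SVP in the gas phase, in free energy (low modes after Grimme, 1 M), above the separated molecules.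

From where should the count start? The two molecules can meet in a complex, and that minimum is a zero of its own. Counted from there, the saddle point has a barrier of 18.7 kcal/mol at ωB97M-V/def2-TZVP//B3LYP-D3(BJ)/def2-SVP in the gas phase, in electronic energy, above the complex of the two partners. The free-energy count from the same zero comes to a barrier of 20.1 kcal/mol at ωB97M-V/def2-TZVP//B3LYP-D3(BJ)/def2-SVP in the gas phase, in free energy (low modes after Grimme, 1 M), above the complex of the two partners. How far apart do the two zeros lie? Counted from the complex of the two partners the barrier in electronic energy at B3LYP-D3(BJ)/def2-SVP in the gas phase is 9.0 kcal/mol higher than counted from the separated molecules. One caution: in a basis of this size each partner borrows the other's basis functions once the two are close, which lowers the complex and the transition state by a few kcal/mol against the separated molecules (basis-set superposition).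

Where does the step lead? The step shows a -75.5 kcal/mol reaction energy at B3LYP-D3(BJ)/def2-SVP in the gas phase, in electronic energy, between the minima at the two ends of the path. The path has a -78.4 kcal/mol reaction energy at ωB97M-V/def2-TZVP//B3LYP-D3(BJ)/def2-SVP in the gas phase, in electronic energy, between the minima at the two ends of the path.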